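`CCC(=O)[C:2]1=[CH:9][C@H:8](c2ccccc2)[N:1]=[N:7][CH2:5]1>>CCC(=O)[C:2](/[CH:9]=[CH:8]\c1ccccc1)=[CH2:5].[N:1]#[N:7]`

`COC(=O)O[C:2]1=[CH:9][C@H:8](c2ccccc2)[N:1]=[N:7][CH2:5]1>>COC(=O)O[C:2](/[CH:9]=[CH:8]\c1ccccc1)=[CH2:5].[N:1]#[N:7]`

Each of the two reactions drawn here, read from left to right, is a retro-Diels-Alder loss of dinitrogen from a 3,6-dihydropyridazine to a diene.

The single change between the two structures is the group on C2: the propanoyl member carries a propanoyl group there, joined through its carbonyl carbon, and the methoxycarbonyloxy member carries a methoxycarbonyloxy group, joined through an oxygen. Everything else in the drawings is the same, labels included. Each reactant is a six-membered ring of four carbons and two nitrogens. Going round the ring: C2, C9, C8, N1, N7, C5, then back to C2. C2 and C9 share a carbon-carbon double bond, N1 and N7 a nitrogen-nitrogen double bond. C8 is the stereocentre and carries a phenyl group and one hydrogen; C5 is a methylene; C9 has one hydrogen.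

Two bonds break, C8-N1 and C5-N7, and none is drawn as forming. C8-C9 rises to a double bond, C2-C5 rises to a double bond, C9-C2 drops to a single bond, and N7-N1 ends as the triple bond of dinitrogen. Where the changed group sits: neither broken bond touches C2, but C2 is bonded directly to C5, which loses N7. Products: dinitrogen from N1 and N7, plus an open-chain diene running C5, C2, C9, C8, with the changed group on C2 and the phenyl on C8. The drawing puts C2 and the phenyl cis across C8-C9.

The barriers are given in electronic energy, in the gas phase; a barrier means, for both members, the height above the reactant at its lowest located minimum; no lower barrier is named where the two lie within 1.0 kcal/mol; both levels use one set of geometries, optimised at B3LYP-D3(BJ)/def2-SVP.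

The barriers at M06-2X/def2-TZVP are 11.0 kcal/mol for the propanoyl member and 12.6 kcal/mol for the methoxycarbonyloxy member; between the two lies a gap of 1.6 kcal/mol, the propanoyl member being the lower.

The propanoyl member's barrier stands at 12.7 kcal/mol and the methoxycarbonyloxy member's at 14.1 kcal/mol at ωB97M-V/def2-TZVP; the propanoyl member's is the lower by 1.4 kcal/mol.

Between M06-2X/def2-TZVP and ωB97M-V/def2-TZVP the two barriers move by +1.7 kcal/mol (the propanoyl member) and +1.5 kcal/mol (the methoxycarbonyloxy member); the gap between the two, counted as the methoxycarbonyloxy member's barrier less the propanoyl member's, changes from +1.6 kcal/mol to +1.4 kcal/mol, by 0.2 kcal/mol.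

With 315 pairs of 253 reactions of this class counted, the sizes of the moves have these medians: 1.1 kcal/mol for a barrier, 0.2 kcal/mol for a gap; for eight of ten gaps the move is 0.3 kcal/mol or less; where the gap is called at M06-2X/def2-TZVP, in 146 pairs, the order holds at ωB97M-V/def2-TZVP in 133, turns in none and is too close to call in 13; this pair is among those counted.

As for a further pair of this class, the gap at ωB97M-V/def2-TZVP is usually found within 0.3 kcal/mol of the gap at M06-2X/def2-TZVP; the barriers themselves move at least twice as far: 1.1 kcal/mol in the median against 0.2 kcal/mol; none of these numbers says how accurate either level is.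

The gap of this pair moves by 0.2 kcal/mol, which lies within the 0.3 kcal/mol that covers eight cases of ten; the pair's order holds: the propanoyl member has the lower barrier at M06-2X/def2-TZVP and at ωB97M-V/def2-TZVP.

How often such an estimate holds was counted on some computed cases of the class; for further cases it may hold less often.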